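Start with the groups on the reacting atoms, as drawn: `C[SiH:5](C)[C:9](c1ccncc1)=[O:4]>>C[SiH:5](C)[O:4][C:9]c1ccncc1`. The step drawn here, read from left to right, is a 1,2-shift of silicon from carbon to oxygen in an acylsilane.

In the reactant, Si5 carries one hydrogen and two methyl groups, and its fourth bond runs to the carbonyl carbon C9. C9 has three neighbours: Si5, O4 through a double bond, and a pyridine ring. That ring has six atoms, one of them nitrogen. The ring carbon bonded to C9 sits para to the nitrogen. O4 starts out terminal, with C9 as its one neighbour. Across the arrow, the Si5-C9 bond breaks and the Si5-O4 bond forms. C9-O4 drops to a single bond. O4 now links Si5 and C9. C9 has two neighbours in the product, O4 and the ring carbon, and carries no hydrogen and no formal charge as drawn. For my notes: the product is a carbene, with a silyloxy group and the pyridine ring on the divalent carbon.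

Every structure stays as optimised in the gas phase; a solvent model changes the energy alone; all barriers rest on electronic energies from B3LYP-D3(BJ)/def2-SVP; the zero of every barrier is the reactant at its lowest located minimum. For this step the calculation gives a barrier of 37.3 kcal/mol in the gas phase and of 38.7 kcal/mol in a conductor-like polarizable continuum model of acetonitrile; that makes a shift of +1.4 kcal/mol. Taking the 105 counted steps of the class together, the shifts centre on a median of +1.0 kcal/mol, with eight of ten inside +0.2 kcal/mol to +1.7 kcal/mol; this step is one of the counted; it lies within that span. Turning to a further step of this class, add 1.0 kcal/mol to the value in the gas phase, and the result estimates that step's barrier in the conductor-like model of acetonitrile, the margin being 0.8 kcal/mol, the span's greatest distance from the median; that margin is on the change of medium alone; more than half of the median shift is margin here (0.8 kcal/mol of 1.0 kcal/mol): the direction carries to a further step, the size much less so. Taking this step as the case, 37.3 kcal/mol plus 1.0 kcal/mol is 38.3 kcal/mol, while the conductor-like model of acetonitrile gives 38.7 kcal/mol, so that 0.4 kcal/mol lies between the two, inside the margin; without the 1.0 kcal/mol of the rule the gap is 1.4 kcal/mol.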